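Look at the drawing for what hangs on the reacting atoms: `[H]/N=[C:9](/N)[C:6](=C)/[N:8]=[N:3]/C>>[H]/N=[C:9](/N)[N:3](C)[N:8]=[C:6]=C`. In this step a carbon-nitrogen bond forms, a carbon-carbon bond breaks, a carbon-nitrogen single bond becomes a double bond and a nitrogen-nitrogen double bond becomes a single bond; the steps of its class, steps that start from one molecule, taken from a public data set and computed anew, all share this pattern of bonds between the same elements. Of a structure only the changing bonds, and which of them have an atom in common, decide on membership; 10 non-hydrogen atoms is the largest member's size.

The reactant is an open-chain azo compound. N3 carries a methyl group and is double-bonded to N8. N8 is bonded to C6, a carbon that bears a terminal methylene group through a double bond. C6 also holds C9, the central carbon of an amidine group: C9 bears a doubly bonded imine nitrogen with its hydrogen and a singly bonded amino nitrogen. The reacting atoms lie along the chain C9, C6, N8, N3, and the two ends of that chain, C9 and N3, are unbonded as drawn. At the saddle point these four atoms form a ring. C9-N3 forms and C9-C6 breaks, which moves the amidine group from C6 to N3. C6-N8 rises to a double bond and N8-N3 drops to a single bond. In the product, N3 bears the methyl group, the amidine carbon C9 and N8, all through single bonds, and C6 now carries two double bonds, one to N8 and one to the methylene carbon.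

One level throughout, B3LYP-D3(BJ)/def2-SVP, gas phase, geometries and harmonic frequencies included; in this class one molecule passes through the saddle point; each barrier is taken from the minimum at the reactant end of the path. At absolute zero the vibrations still hold energy, the zero-point energy; its change up to the saddle point corrects the electronic barrier. This step has an electronic barrier of 66.0 kcal/mol; with zero-point energy it stands at 63.6 kcal/mol: a correction of -2.4 kcal/mol. 31 steps counted for the class: a median correction of -2.1 kcal/mol, four in five between -2.9 kcal/mol and -1.4 kcal/mol; this step's correction lies inside that range. To estimate a further step of this class, take 2.1 kcal/mol off its electronic barrier and expect to be within 0.8 kcal/mol, as for at least four in five counted steps. 66.0 kcal/mol less 2.1 kcal/mol leaves 63.9 kcal/mol; computed: 63.6 kcal/mol; the gap, 0.3 kcal/mol, lies inside the margin.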